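Notes to self on `COC(=O)C[C:7]([S:9][CH2:2][CH:8]=[CH2:4])=[CH2:3]>>COC(=O)C[C:7](=[S:9])[CH2:3][CH2:4][CH:8]=[CH2:2]`. Start from the drawing. Sulfur S9 links two units: an allyl group made of C2, C8 and C4, and a vinyl unit made of C7 and C3. C7 also carries a methylene group that leads to a methyl ester; that side chain stays as drawn on both sides of the arrow. The terminal carbons C3 and C4 are both methylene ends. Going to `[CH2:2]=[CH:8][CH2:4][CH2:3][C:7](=[S:9])CC(=O)OC`, C3-C4 forms and S9-C2 breaks. C7-S9 rises to a double bond and so does C2-C8, while C3-C7 drops to a single bond, and C8-C4 drops to a single bond too. The reacting atoms form a ring of six atoms at the transition state, in a chair shape.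

Before any numbers, the blind reasoning. The forecaster reasoned that the ester-bearing methylene is not conjugated with the reacting atoms and would push the barrier up slightly. The forecaster argued that the weak bond from sulfur to carbon should cost little to break, so the barrier was expected to lie below that of an oxygen analogue. For the reaction energy, the forecaster thought that trading a carbon-sulfur single bond for a carbon-carbon one should pay. It reasoned that the weak pi bond of the thiocarbonyl would eat up part of that gain, so the product was expected to lie only somewhat below the reactant.

Convention for what comes next: barriers are counted from the reactant at its lowest located minimum; unless something else is named they are given in electronic energy, in the gas phase, at ωB97M-V/def2-TZVP//B3LYP-D3(BJ)/def2-SVP. On that footing the saddle point comes with a barrier of 24.0 kcal/mol in electronic energy above the reactant at its lowest located minimum at ωB97M-V/def2-TZVP//B3LYP-D3(BJ)/def2-SVP in the gas phase. The blind forecast of 27.0 kcal/mol for the barrier in electronic energy above the reactant at its lowest located minimum at ωB97M-V/def2-TZVP//B3LYP-D3(BJ)/def2-SVP in the gas phase came out 3.0 kcal/mol too high. Across the two sides of the arrow, the blind forecast of -5.0 kcal/mol for the reaction energy in electronic energy between the separate, relaxed molecules of the two sides at ωB97M-V/def2-TZVP//B3LYP-D3(BJ)/def2-SVP in the gas phase came out 1.4 kcal/mol too low, which counts as a hit.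

Now the same saddle point in other kinds of energy. Zero-point energy comes next: going from electronic energy to electronic energy with zero-point energy at B3LYP-D3(BJ)/def2-SVP in the gas phase moves the barrier, counted from the reactant at its lowest located minimum, by 0.1 kcal/mol, which counts as about the same. For the thermal part, going from electronic energy to enthalpy at B3LYP-D3(BJ)/def2-SVP in the gas phase moves the barrier, counted from the reactant at its lowest located minimum, by 0.6 kcal/mol, which counts as about the same. The harmonic free energy is the following stop, where going from electronic energy to free energy (harmonic, 1 atm) at B3LYP-D3(BJ)/def2-SVP in the gas phase raises the barrier, counted from the reactant at its lowest located minimum, by 1.6 kcal/mol. With the low modes treated after Grimme, going from electronic energy to free energy (low modes after Grimme, 1 atm) at B3LYP-D3(BJ)/def2-SVP in the gas phase raises the barrier, counted from the reactant at its lowest located minimum, by 1.1 kcal/mol. Reminder on the standard state: a free energy meant for a dissolved species refers to unit molar concentration, whereas the gas convention refers to unit pressure. Quoted that way, this step has a barrier of 25.1 kcal/mol in free energy (low modes after Grimme, 1 M) above the reactant at its lowest located minimum at ωB97M-V/def2-TZVP//B3LYP-D3(BJ)/def2-SVP in the gas phase.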